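`FC(F)(F)Oc1ccc[n:7][c:1]1[N:6]=[N+:9]=[N-:4]>>FC(F)(F)Oc1ccc[n:7]2[n:4][n:9][n:6][c:1]12`

`C[Si](C)(C)Cc1ccc[n:7][c:1]1[N:6]=[N+:9]=[N-:4]>>C[Si](C)(C)Cc1ccc[n:7]2[c:1]1[n:6][n:9][n:4]2`

Read from left to right, both reactions drawn here are of one class: each is an azide-tetrazole ring closure.

Both the trifluoromethoxy member and the (trimethylsilyl)methyl member start from a pyridine ring with an azide group on C1, the ring carbon bonded to the ring nitrogen N7. The azide is a chain of three nitrogens: N6 is bonded to C1, N9 stands in the middle with a formal positive charge, and the terminal N4 carries a formal negative charge. In each reaction N7-N4 forms, the one new bond of the drawing, and no bond breaks. C1-N6, a single bond in the azide, gains double-bond character. The members differ in one group, which stands on the other ring neighbour of C1. In the trifluoromethoxy member this ring carbon bears a trifluoromethoxy group, attached through its oxygen; in the (trimethylsilyl)methyl member it bears a (trimethylsilyl)methyl group, attached through its methylene carbon. The group therefore sits on a carbon next to C1, and none of its own atoms is a reacting atom. Each product is a bicycle with no formal charges: a five-membered tetrazole ring of C1, N6, N9, N4 and N7, fused to the six-membered ring along the C1-N7 bond.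

One set of geometries, from B3LYP-D3(BJ)/def2-SVP, serves both kinds of energy, and the harmonic frequencies come from there too; a gap is called only where it is larger than 1.0 kcal/mol; either member's barrier starts from the reactant at its lowest located minimum; all barriers here come from one level, B3LYP-D3(BJ)/def2-SVP, in the gas phase; a free energy here means 298.15 K and an ideal gas at 1 atm for every molecule. In electronic energy the calculation gives 22.5 kcal/mol for the trifluoromethoxy member and 20.0 kcal/mol for the (trimethylsilyl)methyl member; the (trimethylsilyl)methyl member's is the lower by 2.5 kcal/mol. In free energy one finds a barrier of 22.8 kcal/mol for the trifluoromethoxy member and of 20.3 kcal/mol for the (trimethylsilyl)methyl member; between the two lies a gap of 2.5 kcal/mol, the (trimethylsilyl)methyl member being the lower. The barriers move by +0.3 kcal/mol for the trifluoromethoxy member and by +0.3 kcal/mol for the (trimethylsilyl)methyl member between electronic energy and free energy; the gap, the (trimethylsilyl)methyl member's barrier less the trifluoromethoxy member's, stays at -2.5 kcal/mol: unchanged to the tenth. Taking the counted pairs of the class together, 442 pairs of 386 reactions, a gap moves by 0.1 kcal/mol in the median where a barrier moves by 0.3 kcal/mol (sizes alone), and by 0.3 kcal/mol or less in eight pairs of ten; among the 85 pairs with a called gap in electronic energy the order is the same in free energy for 82, the other way round for none and too close to call for 3; this pair is among those counted. For a further pair of this class, what the gap is in electronic energy serves as the estimate in free energy, and eight of ten stay within 0.3 kcal/mol of that; the barriers themselves move at least twice as far: 0.3 kcal/mol in the median against 0.1 kcal/mol; these numbers leave aside how near the harmonic treatment comes to the truth. This pair's own move of the gap, 0.0 kcal/mol, lies within the 0.3 kcal/mol that covers eight cases of ten; the order of the two holds, with the (trimethylsilyl)methyl member the lower in electronic energy as in free energy.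

How often such an estimate holds was counted on some computed cases of the class; for further cases it may hold less often.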